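Question: how does the ring `C1=NCCO1` come apart into `C=O` and `[CH-]=[N+]=C`, how high is the barrier, and what does the transition state look like?

The forecaster could see the drawn structures, the list of bonds that change, the method and the medium. It could see no energy, no distance and no bond order from the calculation. With labels the step is `[N:6]1=[CH:8][O:3][CH2:4][CH2:1]1>>[O:3]=[CH2:4].[N+:6](=[CH-:8])=[CH2:1]`. The starting molecule is a ring of five atoms: N6, C8, O3, C4 and C1. As drawn, C8-O3 breaks and C4-C1 breaks. O3 and C4 leave as the carbonyl fragment, in which C4-O3 rises to a double bond. N6 stays between C8 and C1 in the other fragment, which is drawn with a positive formal charge on N6 and a negative one on C8. In that fragment C1-N6 rises to a double bond.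

From these structures the forecaster reasoned as follows. It thought that the ring is a stable closed-shell molecule and that the charge-separated fragment should be high in energy. The carbonyl fragment was expected to bring nothing that would make up for this. The forecaster concluded that the barrier should exceed a large reaction energy. It also assumed that the two fragments would recombine with only a small barrier of their own, so the barrier should stand only a little above the reaction energy. On position, the forecaster inferred that the transition state should lie close to the fragments in energy, so it should be late, with both breaking bonds long. The two bonds were not expected to stretch equally. The forecaster judged C1 to be the more nucleophilic end of the three-atom fragment (probably a mistake, since in a nitrile ylide that end is usually the nitrile carbon, here C8) and judged C4 to be the electrophilic site of the carbonyl fragment. It reasoned that C4-C1 would be the bond to form earliest in the reverse addition and should persist longest in the ring opening. C8-O3 was therefore expected to be the longer of the two at the transition state.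

Now the calculation, beginning with geometry. The reacting atoms form a ring of five atoms at the saddle point, and the path runs in one stage. The optimised ring has C8-O3 at 1.35 Å at the reactant end of the path and C4-C1 at 1.55 Å. At the saddle point the carbon-oxygen contact appears as C8-O3 at 2.30 Å at the transition state. On this distance, the forecast of 2.35 Å for C8-O3 came out 0.05 Å too long, which counts as a hit. The carbon-carbon contact is found as C4-C1 at 2.25 Å. The forecast of 2.15 Å for C4-C1 came out 0.10 Å too short, which counts as a hit.

The next question is how much bonding remains. For what comes next, charges are IAO charges and bond orders are Wiberg bond orders in the IAO basis, at B3LYP-D3(BJ)/def2-SVP. In these terms the bond order of C8-O3 at the transition state, 0.20, is smaller than that of C4-C1, 0.34. The bonds that stay in the fragments appear as C4-O3 with a bond order of 1.66 at the transition state, N6-C8 with a bond order of 2.33 and C1-N6 with a bond order of 1.31. Counted as progress, C8-O3 stands at 83% of its change in bond order, and C4-C1 stands at 68% of its change in bond order. For the pair, on average the two breaking bonds stand at 75% of their change in bond order, and the computed structure has a synchronicity of 0.90 at the transition state. As to where the saddle point lies along the path, the blind forecast that the transition state would be late holds: the saddle point is late.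

The charges can be read atom by atom, ring against saddle point. The calculation finds 0.20 e on C8 at the reactant end of the path and 0.01 e on C8 at the transition state. For the oxygen the values are -0.35 e on O3 at the reactant end of the path and -0.44 e on O3 at the transition state.

What remains is the energy. The convention: the level is M06-2X/def2-TZVP//B3LYP-D3(BJ)/def2-SVP in the gas phase and the energies are given in electronic energy, unless something else is named; a barrier is counted from the minimum at the reactant end of the path. Between ring and fragments the computed path has a reaction energy in electronic energy between the minima at the two ends of the path at M06-2X/def2-TZVP//B3LYP-D3(BJ)/def2-SVP in the gas phase that comes to 71.5 kcal/mol. The climb to the saddle point is a barrier in electronic energy above the minimum at the reactant end of the path at M06-2X/def2-TZVP//B3LYP-D3(BJ)/def2-SVP in the gas phase that comes to 78.1 kcal/mol. For the height, the blind forecast of 58.0 kcal/mol for the barrier in electronic energy above the minimum at the reactant end of the path at M06-2X/def2-TZVP//B3LYP-D3(BJ)/def2-SVP in the gas phase came out 20.1 kcal/mol too low.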